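`C/[C:7](N)=[C:9](/C)N[CH:2]=O`

Which bonds have to be made and broken here: C7-H2 and C9-C2 made, C2-H2 broken? Start from the reaction as drawn: `C/[C:7](N)=[C:9](/C)N[CH:2]=O>>C[CH:7](N)[C:9]1(C)N[C:2]1=O`. What changes in this step is this: a carbon-carbon bond forms, a carbon-hydrogen bond forms, a carbon-hydrogen bond breaks and a carbon-carbon double bond becomes a single bond; the class of this step holds steps that start from one molecule, taken from a public data set and computed anew, that share one pattern of such changes with it. The class takes in which changing bonds share an atom and leaves out all else in a structure; in size the members go up to 9 non-hydrogen atoms.

What is the reactant? You are looking at an open chain with a carbon-carbon double bond between C7 and C9. C7 carries a methyl group and an amino group. C9 carries a methyl group and a nitrogen with one hydrogen, and that nitrogen is joined to C2. And C2? It is a formyl carbon, double-bonded to oxygen, single-bonded to the nitrogen and holding H2. Where does H2 go? It passes from C2 to C7, the end of the double bond that bears the amino group. In the same step C2 bonds to C9, the other end, and C9-C7 drops to a single bond. At the saddle point the reacting atoms C7, C9, C2 and H2 form a ring of four atoms.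

What is new in the product? You now have a three-membered ring of C9, C2 and the nitrogen, a cyclic amide with its carbonyl at C2. C7 bears the former H2 beside its methyl and amino groups, and C9 has bonds to its methyl group, C7, C2 and the nitrogen.

Electronic energies in the gas phase, barriers from the minimum at the reactant end of the path; both levels on geometries from B3LYP-D3(BJ)/def2-SVP. -0.5 kcal/mol: by so much this step's barrier moves from M06-2X/def2-TZVP, 89.2 kcal/mol, to ωB97M-V/def2-TZVP, 88.7 kcal/mol. Among the 53 steps of its class computed alike the median move is -0.5 kcal/mol; between -2.0 kcal/mol and +0.8 kcal/mol lie eight of ten: this step lies inside that span. A small median move, -0.5 kcal/mol: the allowance is what to mind; what carries over to a next step computed alike is the barrier at M06-2X/def2-TZVP plus the class's median, with an allowance of 1.5 kcal/mol, as an estimate of the barrier at ωB97M-V/def2-TZVP: of the steps counted, eight of ten or more bear that out. With nothing added this step's barriers at M06-2X/def2-TZVP and at ωB97M-V/def2-TZVP lie 0.5 kcal/mol apart; the class's median added gives a sum of 88.7 kcal/mol, 0.0 kcal/mol away: within the allowance. This step belongs to the 53 steps counted.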